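`c1ccc(C[C:3]2=[CH:2][CH:9]=[CH:7][C@@H:6]2[SiH3:8])cc1>>c1ccc(C[C:3]2([SiH3:8])[CH:6]=[CH:7][CH:9]=[CH:2]2)cc1`

`CO[C:3]1=[CH:2][CH:9]=[CH:7][C@@H:6]1[SiH3:8]>>CO[C:3]1([SiH3:8])[CH:2]=[CH:9][CH:7]=[CH:6]1`

The two reactions drawn here belong to one class: read from left to right, each is a [1,5]-sigmatropic shift of a silyl group around a cyclopentadiene ring.

Same in the benzyl member and the methoxy member: a five-membered carbon ring with two ring double bonds and one saturated ring carbon, which holds a silyl group and a hydrogen. By the labels, the ring runs C3, C2, C9, C7, C6 and closes back to C3. The saturated carbon is C6, and Si8 is the silicon. The bond changes are the same in both reactions. Si8-C3 forms and Si8-C6 breaks. In the same step, C3-C2 drops to a single bond and C9-C7 drops to a single bond, while C6-C7 rises to a double bond and C2-C9 rises to a double bond. One group is changed, and it stands on C3, the ring neighbour of C6 and the atom that gains the bond to silicon. The benzyl member has a benzyl group there, joined through its methylene carbon. The methoxy member has a methoxy group there, joined through its oxygen. In each product, C3 is the saturated ring carbon and holds both the silyl group and the changed group, and C6 is a ring carbon with one hydrogen, double-bonded to C7.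

A gap is called only where it is larger than 1.0 kcal/mol; the kind of energy and the medium stay the same throughout: electronic energy, in the gas phase; either member's barrier starts from the reactant at its lowest located minimum; the energies at both levels rest on the geometries optimised at B3LYP-D3(BJ)/def2-SVP.

For the benzyl member the barrier at B3LYP-D3(BJ)/def2-SVP is 15.7 kcal/mol, for the methoxy member it is 20.9 kcal/mol: the benzyl member has the lower barrier, by 5.2 kcal/mol.

At B3LYP-D3(BJ)/def2-TZVP the calculation gives 15.7 kcal/mol for the benzyl member and 20.3 kcal/mol for the methoxy member; between the two lies a gap of 4.6 kcal/mol, the benzyl member being the lower.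

From B3LYP-D3(BJ)/def2-SVP to B3LYP-D3(BJ)/def2-TZVP the benzyl member's barrier moves by 0.0 kcal/mol and the methoxy member's by -0.6 kcal/mol: the gap (the methoxy member's barrier less the benzyl member's) goes from +5.2 kcal/mol to +4.6 kcal/mol and so moves by 0.6 kcal/mol.

With 132 pairs of 107 reactions of this class counted, 0.4 kcal/mol is the median size of a barrier's move and 0.3 kcal/mol that of a gap's; eight of ten gaps move by 0.6 kcal/mol or less; the order that is called at B3LYP-D3(BJ)/def2-SVP, in 98 pairs, stands at B3LYP-D3(BJ)/def2-TZVP in 93, is turned round in none and is too close to call in 5; this pair is among those counted.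

Where a further pair of the class comes in, the gap at B3LYP-D3(BJ)/def2-SVP carries over to B3LYP-D3(BJ)/def2-TZVP as it is, within 0.6 kcal/mol in eight cases of ten; a barrier by itself moves by 0.4 kcal/mol in the median, more than a gap (0.3 kcal/mol) but less than twice as far; how true either level is lies outside these numbers.

This pair's gap moves by 0.6 kcal/mol, within the allowance of 0.6 kcal/mol; and the order stands: the lower barrier is the benzyl member's at B3LYP-D3(BJ)/def2-SVP and at B3LYP-D3(BJ)/def2-TZVP.

How often such an estimate holds was counted on some computed cases of the class; for further cases it may hold less often.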